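Which bonds have to be made and broken in `C[B-:7](C)([CH2:1][CH:9]=[CH2:8])[N+:4](C)=[CH2:5]>>C[B:7](C)[N:4](C)[CH2:5][CH2:8][CH:9]=[CH2:1]`? C8-C5 forms and C1-B7 breaks.

As drawn, from left to right, this step is a transfer of the allyl group from boron to the imine carbon within the adduct of an allylborane with an imine, over a ring of six, giving an aminoborane.

What stands at the reacting atoms in the reactant? B7 carries the formal negative charge and four substituents: two methyl groups, N4 and the allyl group, bound through its methylene carbon C1. N4 carries the formal positive charge, a methyl group and a double bond to C5, a methylene end. The allyl group has its double bond between C9 and its methylene end C8.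

What is new in the product? C8-C9 and N4-C5 each drop to a single bond, and C9-C1 rises to a double bond. The product `[CH2:1]=[CH:9][CH2:8][CH2:5][N:4](C)[B:7](C)C` carries no formal charge; its boron B7 bears three substituents, and C1 is now a methylene end.

What do the reacting atoms form at the saddle point? B7, C1, C9, C8, C5 and N4 form a ring of six atoms, a boat.

Measured from the reactant at its lowest located minimum, the two barriers share one level, B3LYP-D3(BJ)/def2-SVP, which also gave geometries and harmonic frequencies; the gas counts as ideal, 1 atm, 298.15 K; in this class one molecule passes through the saddle point. Three terms lead from the electronic barrier to the free energy of activation: zero-point energy, thermal enthalpy, and minus the temperature times the entropy, each as a change. The correction of +1.1 kcal/mol carries this step's electronic barrier, 8.4 kcal/mol, to the barrier in free energy, 9.5 kcal/mol. Taken alone the entropy term amounts to +1.8 kcal/mol; with one molecule, translation is kept and rotation nearly so, and what changes is vibration.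

Counted over 192 of the class's steps, the correction has a median of +1.6 kcal/mol; the middle four fifths reach from +1.0 kcal/mol to +2.4 kcal/mol; the step told here lies inside that range. The rule to carry over: electronic barrier plus 1.6 kcal/mol gives the barrier in free energy, within 0.8 kcal/mol for at least four in five counted steps. Tried on this step: 8.4 kcal/mol and 1.6 kcal/mol add up to 10.0 kcal/mol; the calculation gives 9.5 kcal/mol: 0.5 kcal/mol off, inside the margin.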